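A: Start with the drawing, `Oc1ccc([C@H:2]([CH2:7][CH:9]=[CH2:6])[CH:4]=[CH2:1])cc1`. C2 is a carbon with four different neighbours: the ring that carries the hydroxyl group, a hydrogen, the vinyl group made of C4 and C1, and the allyl chain made of C7, C9 and C6.

B: And the product, `Oc1ccc(/[CH:2]=[CH:4]/[CH2:1][CH2:6][CH:9]=[CH2:7])cc1`?

A: There the ring-bearing carbon C2 is doubly bonded to C4, and the chain runs on through C1, C6, C9 and C7. So C7-C2 breaks and C6-C1 forms. C2-C4 rises to a double bond and C9-C7 rises to a double bond. C4-C1 drops to a single bond and C6-C9 drops to a single bond.

B: Six carbons take part, then. What shape do they adopt at the saddle point?

A: The reacting atoms form a ring of six atoms there, a boat.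

B: What would one expect from the structures alone?

A: The forecaster pictured a pericyclic shift through a single cyclic transition state, and it expected no intermediate. The forecaster reasoned that the aryl group on C2 would support partial radical character there, so that C7-C2 should give way before C6-C1 closes. The forecaster thought that conjugation in the product should pull the saddle point toward the reactant, and it judged that the symmetric reshuffling of electrons would keep it near the middle. For the height, the forecaster argued that a boat should cost more than a chair, and it expected the aryl group to take some of that back.

B: Then let us walk the path. What conventions apply?

A: For what comes next, energies are given in electronic energy at B3LYP-D3(BJ)/def2-SVP in the gas phase, unless something else is named, and a barrier is counted from the minimum at the reactant end of the path. Also, the bond orders are of Wiberg's kind, in the IAO basis.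

B: Look at the two sigma bonds at a point on the reactant side.

A: In the calculation, at 25% of the stretch of the path in which the bonds change the electronic energy at B3LYP-D3(BJ)/def2-SVP in the gas phase is 28.3 kcal/mol above the minimum at the reactant end of the path, with C6-C1 at 2.59 Å (bond order 0.09), C7-C2 at 2.00 Å (0.67).

B: Where does the saddle point stand?

A: The transition state comes at 49% of the stretch of the path in which the bonds change. On its position, the blind forecast that the transition state would be central holds: judged by how far the bond changes have come, the transition state is central.

B: How do the two bonds compare there?

A: At the transition state, C6-C1 is less advanced than C7-C2. Now the sequence along the whole path. The blind forecast that C7-C2 would change before C6-C1 along the path holds: along the path C6-C1 lags behind C7-C2.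

B: And where do these atoms stand near the product end?

A: The computed path shows that at 97% of the stretch of the path in which the bonds change the electronic energy at B3LYP-D3(BJ)/def2-SVP in the gas phase is 12.1 kcal/mol above the minimum at the reactant end of the path, with C6-C1 at 1.72 Å (bond order 0.89), C7-C2 at 2.66 Å (0.03).

B: Is there any pause on the way?

A: The blind forecast that the path would run in one stage holds: the path runs in one stage.

B: That leaves the height of the climb.

A: The path's own top corresponds to a barrier of 34.0 kcal/mol in electronic energy above the minimum at the reactant end of the path at B3LYP-D3(BJ)/def2-SVP in the gas phase. A single-point energy on the same geometries yields a barrier of 43.4 kcal/mol in electronic energy above the minimum at the reactant end of the path at ωB97M-V/def2-TZVP//B3LYP-D3(BJ)/def2-SVP in the gas phase.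

B: And the estimate of the height?

A: The blind forecast of 37.0 kcal/mol for the barrier in electronic energy above the minimum at the reactant end of the path at B3LYP-D3(BJ)/def2-SVP in the gas phase lies 3.0 kcal/mol over the calculated value.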